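`CO[c:1]1[cH:8][cH:5]o[cH:9]1.FC(F)[CH:2]=[O:6]`

Start with what stays the same in both reactions: the ring `CO[c:1]1[cH:8][cH:5]o[cH:9]1`, with its methoxy group on C1, and an aldehyde whose carbonyl is C2 double-bonded to O6. Written out for the difluoromethyl member, the reaction is `CO[c:1]1[cH:8][cH:5]o[cH:9]1.FC(F)[CH:2]=[O:6]>>CO[C:1]1=[CH:8][C@@H:5]2O[C@H:9]1[C@@H:2](C(F)F)[O:6]2`. You can read the essentials off the drawing. Two bonds form, C9-C2 and C5-O6, and in the same step C2-O6 drops to a single bond. In each member the reacting atoms form a ring of six atoms at the transition state, and that transition state is exo.

What changes? One group, the one on C2: difluoromethyl in one member, 2-chlorophenyl in the other. Where does it sit relative to the reacting atoms? Directly on one of them: C2 is the atom that takes on the new bond to C9. What does this swap do to the barrier, and what does it do to each new bond at the transition state?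

One convention for all the energies that come: unless something else is named, barriers are counted from the separated molecules and given in electronic energy, in the gas phase, at ωB97M-V/def2-TZVP//B3LYP-D3(BJ)/def2-SVP. In the calculation, going from the difluoromethyl member to the 2-chlorophenyl member raises the barrier in electronic energy above the separated molecules at ωB97M-V/def2-TZVP//B3LYP-D3(BJ)/def2-SVP in the gas phase by 6.3 kcal/mol, from 11.8 kcal/mol to 18.1 kcal/mol.

Now look at the two transition states, with one word on terms: bond orders are Wiberg bond orders in the IAO basis and charges are IAO charges, at B3LYP-D3(BJ)/def2-SVP. Which of the two new bonds has come further in each member? At the transition state of the difluoromethyl member, C9-C2 is further along than C5-O6, and at the transition state of the 2-chlorophenyl member, C9-C2 is further along than C5-O6.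

The group stands on C2. The next bond to ask about is C9-C2, and with it the charges on the reacting atoms. How do the members compare there? The two members are about the same in the share of its change in bond order that C9-C2 has made, the charge on C9, the charge on C5, the charge on C2 and the charge on O6, all at the transition state.

Then take C5-O6, whose O6 is joined to C2. How far has this bond come in each member? The share of its change in bond order that C5-O6 has made at the transition state of the 2-chlorophenyl member, 42%, is larger than that at the transition state of the difluoromethyl member, 32%.

Where on the path do the two saddle points stand? The transition state is central in both members.

Where does the step end? The reaction energy in electronic energy between the separate, relaxed molecules of the two sides at ωB97M-V/def2-TZVP//B3LYP-D3(BJ)/def2-SVP in the gas phase for the 2-chlorophenyl member, -4.7 kcal/mol, is higher than that for the difluoromethyl member, -11.4 kcal/mol.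

And what do you see at the level used for the geometries? The barrier in electronic energy above the separated molecules at B3LYP-D3(BJ)/def2-SVP in the gas phase for the difluoromethyl member, 9.4 kcal/mol, is lower than that for the 2-chlorophenyl member, 17.3 kcal/mol.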